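Which bonds change in the step `C1CO[B:4]([CH2:6][CH:3]=[CH2:7])O1.FC(F)C[CH:1]=[O:5]>>FC(F)C[C@@H:1]([CH2:7][CH:3]=[CH2:6])[O:5][B:4]1OCCO1`, and what is its reaction energy?

The step drawn here, read from left to right, is an allylboration of an aldehyde.

The ring of atoms in which the bonds change has six members, C1, O5, B4, C6, C3 and C7 in that order around it, and its shape at the transition state is boat. Two molecules stand on the left. One is the allylboronic ester of ethylene glycol, `[CH2:7]=[CH:3][CH2:6][B:4]1OCCO1`, whose allyl group is bonded to boron B4 through the methylene carbon C6, and whose double bond joins C3 to the terminal carbon C7. The other is an aldehyde, `[O:5]=[CH:1]CC(F)F`, a propanal with two fluorine atoms on its end carbon; its carbonyl carbon C1 is double-bonded to O5 and carries a difluoroethyl group. One molecule stands on the right, `[CH2:6]=[CH:3][CH2:7][C@H:1](CC(F)F)[O:5][B:4]1OCCO1`, a borate ester of the same glycol, in which O5 links boron to C1 and the allyl unit hangs on C1 through C7. Two bonds form: the carbon-carbon bond C7-C1 and the boron-oxygen bond B4-O5. One breaks: C6-B4. C3-C6 rises to a double bond, while C7-C3 and O5-C1 each drop to a single bond. C1 is a stereocentre in the product, drawn with a single configuration.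

A single level serves throughout, B3LYP-D3(BJ)/def2-SVP in the gas phase, for geometries and harmonic frequencies too; throughout this class two molecules become one; each reaction energy is the difference between the separate, relaxed molecules of the two sides: what the product side has, less what the reactant side has. The correction of this step is +4.4 kcal/mol: its reaction energy is -46.3 kcal/mol in electronic energy and -41.9 kcal/mol with zero-point energy. Zero-point energy is what vibrations hold even at absolute zero; one molecule made from two has more vibrations than the two had together. Over 22,029 computed steps of every class in which two molecules become one (up to 28 non-hydrogen atoms), the corrections have their median at +4.5 kcal/mol; +3.4 kcal/mol to +5.6 kcal/mol holds four in five; without a class to go by, the estimate is the electronic reaction energy plus 4.5 kcal/mol, give or take 1.1 kcal/mol. That margin comes from the classes counted, most of them cycloadditions, and holds less often outside them. Counting this class alone, 98 steps give a median correction of +4.0 kcal/mol, four in five between +3.3 kcal/mol and +4.6 kcal/mol; this step lies inside that range. The class's rule gives a further step's reaction energy with zero-point energy as its electronic reaction energy plus 4.0 kcal/mol, give or take 0.7 kcal/mol, as far as that range reaches from the median; it is the correction's spread that the margin measures: how accurate the reaction energy is at this level is another matter. Worked on this step, the rule by the count of molecules gives -41.8 kcal/mol; computed: -41.9 kcal/mol; 0.1 kcal/mol apart, inside the count's margin of 1.1 kcal/mol. Worked with the class's median, -46.3 kcal/mol plus 4.0 kcal/mol comes to -42.3 kcal/mol, 0.4 kcal/mol from the computed -41.9 kcal/mol, inside the class's margin of 0.7 kcal/mol; of the two the rule by the count of molecules lands nearer.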